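The question is how the bonds of the step below change along its path, from the reactant end to the product end, and how high the path climbs on the way. At the reactant end of the path stand two partners, each with its bonds as drawn, and the whole step is written `O=C1CC[N+:6](=[CH2:2])[N-:8]1.CO[C:4]#[C:3]C>>CO[C:4]1=[C:3](C)[N:8]2C(=O)CC[N:6]2[CH2:2]1`. As drawn, from left to right, this step is a 1,3-dipolar cycloaddition of an azomethine imine to an alkyne.

The first partner is a five-membered ring that holds a carbonyl group and two ring nitrogens side by side. N6 carries the formal positive charge and a double bond to the methylene carbon C2. N8 carries the formal negative charge and is bonded to N6 and to the carbonyl carbon. The second partner is an alkyne: C4 bears a methoxy group, C3 bears a methyl group, and a triple bond joins them.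

Two bonds form, C2-C4 and N8-C3. C2-N6 drops to a single bond. C4-C3, triple on the left, is a double bond on the right, with the methoxy group still on C4 and the methyl group still on C3. The drawn product has two five-membered rings that share the nitrogen-nitrogen bond.

What follows is electronic energy at B3LYP-D3(BJ)/def2-SVP in the gas phase, with each barrier counted from the complex of the two partners, wherever nothing else is named. Charges are IAO charges and bond orders are Wiberg bond orders in the IAO basis.

The atoms to watch are C2 and C4, and N8 and C3. The point at 1% of the stretch of the path in which the bonds change has an electronic energy at B3LYP-D3(BJ)/def2-SVP in the gas phase of 8.8 kcal/mol above the complex of the two partners, with 2.60 Å for C2-C4 (bond order 0.06), 2.72 Å for N8-C3 (0.04).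

Where does the transition state lie? 29% of the stretch of the path in which the bonds change lies before the transition state.

How do the bond orders place it? Early or late is judged here by the bond orders: on average the two forming bonds have come 26% of their way at the transition state (early under 40%, late over 60%), which makes it early; the place on the way, in per cent of the stretch, is a second measure.

How high is it? The calculation gives a barrier of 14.4 kcal/mol above the complex of the two partners, in electronic energy at B3LYP-D3(BJ)/def2-SVP in the gas phase. Beside it stands a barrier of 17.4 kcal/mol above the complex of the two partners, in electronic energy at ωB97M-V/def2-TZVP//B3LYP-D3(BJ)/def2-SVP in the gas phase.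

Do the two new bonds change together or one after the other? Along the path N8-C3 lags behind C2-C4.

Where along the stretch does each new bond reach half of its change? C2-C4 reaches half of its change at 37% of the stretch of the path in which the bonds change, and N8-C3 reaches half of its change at 61% of that stretch. The path runs in one stage.

The same two pairs of atoms, C2 with C4 and N8 with C3, come next. The point at 76% of the stretch of the path in which the bonds change has an electronic energy at B3LYP-D3(BJ)/def2-SVP in the gas phase of 14.2 kcal/mol below the complex of the two partners, with 1.55 Å for C2-C4 (bond order 0.92), 1.92 Å for N8-C3 (0.69).

At 76% of that stretch the path is not yet at its end: the energy there lies 41.3 kcal/mol above the minimum at the product end of the path. The step has a reaction energy of -55.5 kcal/mol between the minima at the two ends of the path, in electronic energy at B3LYP-D3(BJ)/def2-SVP in the gas phase.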